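`CC(C)[CH2:12][OH:9].O=[C:10]=[NH:3]>>CC(C)[CH:12]=[O:9].O=[CH:10][NH2:3]` is the first reaction and `[H]/N=C/[C:4](=[CH2:11])[N:8](N)[NH2:5]>>[H]/N=C/[C-:4]([CH3:11])[N+:8](=[NH2+])[NH-:5]` is the second reaction. They share no molecule. Each is taken in turn, from what goes in to what is there at the end.

What goes into the first reaction? Two molecules. One is `CC(C)[CH2:12][OH:9]`, isobutyl alcohol: an isopropyl group stands on the carbon C12, and C12 also carries the hydrogen H12 and the hydroxyl group, the oxygen O9 with its hydrogen H9. The other is `O=[C:10]=[NH:3]`, isocyanic acid: the carbon C10 stands between an oxygen and the nitrogen N3, doubly bonded to each, and N3 holds one hydrogen.

Which bonds change? Two hydrogens leave the alcohol, and both end on the acid. C12-H12 breaks and C10-H12 forms: the hydrogen on carbon goes to carbon. O9-H9 breaks and N3-H9 forms: the hydroxyl hydrogen goes to nitrogen. Between the two atoms that gave up a hydrogen, C12-O9 rises to a double bond. Between the two atoms that took one, N3-C10 drops to a single bond.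

What shape do these changes trace? Go round the atoms: C12, H12, C10, N3, H9, O9, and back to C12. At the transition state the reacting atoms form a ring of six atoms.

What is there at the end? `CC(C)[CH:12]=[O:9]`, isobutyraldehyde, has a carbonyl group where the alcohol had its hydroxyl-bearing carbon. `O=[CH:10][NH2:3]`, formamide, has an amino group at N3 and a formyl hydrogen on C10, and it keeps the carbonyl oxygen that the acid brought. The alcohol has been oxidised and the acid reduced; two molecules went in and two come out.

How high is the saddle point that the two hydrogens cross? The level is ωB97M-V/def2-TZVP on geometries from B3LYP-D3(BJ)/def2-SVP in the gas phase throughout; the first reaction's barriers are counted from the separated molecules, the second's from the minimum at the reactant end of the path. Temperature 298.15 K; zero-point and thermal terms from a frequency calculation at B3LYP-D3(BJ)/def2-SVP. For the first reaction, in kcal/mol: 36.9 in electronic energy, 34.8 with zero-point energy, 33.7 as an enthalpy, 46.1 as a free energy (harmonic, 1 atm), 44.7 as a free energy (low modes after Grimme, 1 M).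

What goes into the second reaction? One molecule, `[H]/N=C/[C:4](=[CH2:11])[N:8](N)[NH2:5]`. At its middle stands the carbon C4, which carries three things. One is an aldimine group, a carbon doubly bonded to a nitrogen that holds one hydrogen. Another is the terminal methylene carbon C11, joined to C4 by a double bond. The third is the nitrogen N8, and N8 in turn bears two amino groups, one of them N5 with the hydrogen H5.

Which bonds change here? A single hydrogen moves. N5-H5 breaks and C11-H5 forms: H5 goes from the amino nitrogen to the methylene carbon, which turns into a methyl group. C4-C11 drops to a single bond. The atoms that link N5 to C11 are N8 and C4, and each stays bonded to its neighbours.

What is there at the end? `[H]/N=C/[C-:4]([CH3:11])[N+:8](=[NH2+])[NH-:5]` is still one molecule, made of the same atoms. It is drawn with four formal charges: minus on C4, minus on N5, which keeps one hydrogen, plus on N8, and plus on the unlabelled amino nitrogen, now drawn with a double bond to N8. The aldimine group is drawn unchanged. The passage of H5 from nitrogen to carbon has a saddle point of its own.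

From electronic energy to free energy, the second reaction's barrier in kcal/mol reads 36.8 (electronic energy), 33.8 (zero-point energy added), 33.2 (enthalpy), 34.5 (free energy, harmonic, 1 atm), 34.4 (free energy, low modes after Grimme, 1 M). At 298.15 K a move of the standard state from 1 atm to 1 M takes 1.9 kcal/mol (RT ln 24.46) off a free-energy barrier where two molecules become one saddle point, as in the first reaction; where one species goes in, as in the second reaction, it changes nothing. Apart from the standard state, the last step moves the first reaction's barrier by +0.5 and the second's by -0.1 kcal/mol: the low modes' treatment after Grimme.

Where are the two alike, read off the drawings? Each starts with a carbon-nitrogen double bond somewhere in it. In each a hydrogen leaves a heteroatom, a hydrogen arrives on a carbon, and a double bond of the start is drawn single at the end.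

Where are they unlike? One moves two hydrogens, the other one. One ends in two uncharged molecules, the other in a molecule drawn with formal charges. One contains oxygen and makes a carbonyl group; the other contains none and has nitrogen bonded to nitrogen. On the count of molecules, two molecules go into the first reaction, one into the second reaction; in both a hydrogen is among the atoms whose bonds form or break.

For the alcohol with isocyanic acid and for the lone molecule with its wandering hydrogen, the calculation finds that from enthalpy to free energy (harmonic, 1 atm) the first reaction's barrier shifts by +12.4 and the second reaction's by +1.3 kcal/mol; 11.1 kcal/mol lies between the two steps, and the higher one is the first reaction's. Two molecules become one structure where C10-H12 and N3-H9 form. The first reaction: translation +10.7, rotation +4.7, vibrations -3.0 kcal/mol: together the step of +12.4 kcal/mol from enthalpy to free energy (harmonic, 1 atm). One molecule stays one while H5 passes from N5 to C11. The second reaction: translation 0.0, rotation 0.0, vibrations +1.3 kcal/mol: together the step of +1.3 kcal/mol from enthalpy to free energy (harmonic, 1 atm). With two partners on one side and a lone molecule on the other, translation and rotation, the motion of whole molecules, move the first reaction's barrier by +15.4 and the second reaction's by 0.0 kcal/mol: in the first reaction the vibrations give back a part of what the lost motion costs. For two molecules set against one, the step from enthalpy to free energy is the higher for the reaction from two molecules, as in 100 of 100 pairs of this kind. Where two molecules must meet, the saddle point has less freedom of motion than the separate molecules; the entropy lost, times the temperature, adds to the free-energy barrier.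

For the alcohol and isocyanic acid beside computed reactions of their own kind, +12.4 kcal/mol is the first reaction's step from enthalpy to free energy; the 1,177 reactions from two molecules, with a hydrogen among the atoms whose bonds form or break, whose changing bonds close a ring of six, have a median of +12.5, with the first tenth at +10.9 and the last at +13.8 kcal/mol: it lies between the two tenths. For the hydrogen that goes from amino nitrogen to methylene carbon, among the 268 reactions from one molecule, where a hydrogen goes from nitrogen to carbon, the step from enthalpy to free energy has a median of +0.3 and its first and last tenth at -0.4 and +1.2 kcal/mol: the second reaction's, +1.3 kcal/mol, lies above the last. Between the double hydrogen transfer and the single one, the two barriers, within 1.0 kcal/mol of each other in electronic energy, lie 10.3 kcal/mol apart in free energy (low modes after Grimme, 1 M), the first reaction's the higher.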